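Which bonds does the step below make and unmake, and what margin does its class give for a further step?

In the fluoroketene `O=[C:9]=[CH:5]F`, C5 carries one fluorine and one hydrogen and is doubly bonded to C9, which in turn is doubly bonded to the oxygen. In the cyclopropene `C1[CH:6]=[CH:7]1`, C6 and C7 each carry one hydrogen, are doubly bonded to each other, and are both joined to the methylene carbon of the ring. The product is `O=[C:9]1[C@H:5](F)[C@H:7]2C[C@@H:6]12`. As drawn, from left to right, this step is a [2+2] cycloaddition of a ketene with an alkene to a cyclobutanone.

Two bonds form: C5-C7 and C9-C6. C5-C9 drops to a single bond, and C6-C7 drops to a single bond. The product is a bicycle, a four-membered ketone ring fused to a three-membered ring. The carbonyl carbon C9 is bonded to C5 and C6, C5 bears the fluorine, and C6-C7 is the shared edge. The drawing fixes the configuration at C5, C6 and C7.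

Each reaction energy is taken between the separate, relaxed molecules of the two sides; one set of geometries, optimised at B3LYP-D3(BJ)/def2-SVP, serves both levels; all energies are electronic energies in the gas phase. This step's reaction energy is -62.4 kcal/mol at B3LYP/def2-SVP and -66.5 kcal/mol at B3LYP-D3(BJ)/def2-SVP; that is a shift of -4.1 kcal/mol. Among the 85 steps counted for this class, the median shift is -6.2 kcal/mol, with eight of ten between -7.5 kcal/mol and -5.0 kcal/mol; this step is among those counted and lies over that span. Given a further step of the class, its reaction energy at B3LYP/def2-SVP less 6.2 kcal/mol stands for the one at B3LYP-D3(BJ)/def2-SVP, usually to within 1.3 kcal/mol, as far as that span reaches from the median; that margin is on the change of level alone. Worked on this step, -62.4 kcal/mol less 6.2 kcal/mol makes -68.6 kcal/mol; the value computed at B3LYP-D3(BJ)/def2-SVP is -66.5 kcal/mol; the difference, 2.1 kcal/mol, is outside the margin.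

How often such an estimate holds was counted on some computed cases of the class; for further cases it may hold less often.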